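Which bonds have to be made and which broken in `CCC[C:1]#[N+:6][N-:8]/[C:4](C)=[N:7]/C(C)C>>CCC[c:1]1[n:6][n:8][c:4](C)[n:7]1C(C)C`? C1-N7 is the new bond, and the drawing shows none that breaks. What else must change? Read the reactant along its chain: C1 carries the propyl group and a triple bond to N6, N6 bears the positive charge, N8 the negative one, C4 carries a methyl group and a double bond to N7, and N7 carries the isopropyl group. The product holds a five-membered ring of C1, N6, N8, C4 and N7, with both formal charges gone. N8-C4, a single bond in the reactant, gains double-bond character there. C1-N6 and C4-N7 become ring bonds. As drawn, from left to right, this step is a ring closure of an N-imidoyl nitrile imine to a 4H-1,2,4-triazole.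

Two things are still open. How high is the saddle point between these two structures, and how far does that number depend on the level of theory? The saddle point and the minima on both sides were optimised once, at B3LYP-D3(BJ)/def2-SVP; each other level below is a single point on those structures. The level is B3LYP-D3(BJ)/def2-SVP in the gas phase, the energies are given in electronic energy and a barrier is counted from the reactant at its lowest located minimum, unless something else is named.

Before any value, a sceptic wants the differences. What does a new basis set alone do, with B3LYP-D3(BJ)/def2-TZVP? In electronic energy in the gas phase, the change from B3LYP-D3(BJ)/def2-SVP to B3LYP-D3(BJ)/def2-TZVP//B3LYP-D3(BJ)/def2-SVP moves the barrier, counted from the reactant at its lowest located minimum, by 0.7 kcal/mol: the two values count as about the same. What does a second functional do on the original basis set, with PBE0-D3(BJ)/def2-SVP? In electronic energy in the gas phase, the change from B3LYP-D3(BJ)/def2-SVP to PBE0-D3(BJ)/def2-SVP//B3LYP-D3(BJ)/def2-SVP moves the barrier, counted from the reactant at its lowest located minimum, by 0.1 kcal/mol: the two values count as about the same. And that same functional on the new basis set, PBE0-D3(BJ)/def2-TZVP? In electronic energy in the gas phase, the change from B3LYP-D3(BJ)/def2-SVP to PBE0-D3(BJ)/def2-TZVP//B3LYP-D3(BJ)/def2-SVP moves the barrier, counted from the reactant at its lowest located minimum, by 0.7 kcal/mol: the two values count as about the same. There remains a level with another functional and another basis set, M06-2X/6-31G(d): what does that do? In electronic energy in the gas phase, the change from B3LYP-D3(BJ)/def2-SVP to M06-2X/6-31G(d)//B3LYP-D3(BJ)/def2-SVP moves the barrier, counted from the reactant at its lowest located minimum, by 0.3 kcal/mol: the two values count as about the same.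

Differences leave the size of the barrier open. The values come in the same order. How high is the saddle point at the geometry's own level? The calculation gives a barrier of 5.6 kcal/mol above the reactant at its lowest located minimum, in electronic energy at B3LYP-D3(BJ)/def2-SVP in the gas phase. With the basis set changed comes a barrier of 4.9 kcal/mol above the reactant at its lowest located minimum, in electronic energy at B3LYP-D3(BJ)/def2-TZVP//B3LYP-D3(BJ)/def2-SVP in the gas phase. The second functional brings a barrier of 5.7 kcal/mol above the reactant at its lowest located minimum, in electronic energy at PBE0-D3(BJ)/def2-SVP//B3LYP-D3(BJ)/def2-SVP in the gas phase. Next stands a barrier of 4.9 kcal/mol above the reactant at its lowest located minimum, in electronic energy at PBE0-D3(BJ)/def2-TZVP//B3LYP-D3(BJ)/def2-SVP in the gas phase. The last of the series has a barrier of 5.9 kcal/mol above the reactant at its lowest located minimum, in electronic energy at M06-2X/6-31G(d)//B3LYP-D3(BJ)/def2-SVP in the gas phase.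

What lies at the other end of the path, once the ring is closed, and how far does that number depend on the level? Now the reaction energies, in the same order. For the geometry's own level the calculation finds a reaction energy of -53.3 kcal/mol between the reactant and the product, each at its lowest located minimum, in electronic energy at B3LYP-D3(BJ)/def2-SVP in the gas phase. The new basis set comes with a reaction energy of -52.4 kcal/mol between the reactant and the product, each at its lowest located minimum, in electronic energy at B3LYP-D3(BJ)/def2-TZVP//B3LYP-D3(BJ)/def2-SVP in the gas phase. The second functional has a reaction energy of -58.8 kcal/mol between the reactant and the product, each at its lowest located minimum, in electronic energy at PBE0-D3(BJ)/def2-SVP//B3LYP-D3(BJ)/def2-SVP in the gas phase. Next stands a reaction energy of -58.4 kcal/mol between the reactant and the product, each at its lowest located minimum, in electronic energy at PBE0-D3(BJ)/def2-TZVP//B3LYP-D3(BJ)/def2-SVP in the gas phase. The series ends with a reaction energy of -60.0 kcal/mol between the reactant and the product, each at its lowest located minimum, in electronic energy at M06-2X/6-31G(d)//B3LYP-D3(BJ)/def2-SVP in the gas phase.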